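`C[B:6](C)[CH2:9][C:8](c1ccc(C(F)(F)F)cc1)=[O:4]`

Look at the drawing before anything else. Boron B6 carries two methyl groups and the methylene carbon C9. Next to C9 stands the carbonyl carbon C8, which bears oxygen O4 and a benzene ring with a trifluoromethyl group para to C8. Follow the chain with your finger: B6, C9, C8, O4. Here is the step as drawn: `C[B:6](C)[CH2:9][C:8](c1ccc(C(F)(F)F)cc1)=[O:4]>>C[B:6](C)[O:4][C:8](c1ccc(C(F)(F)F)cc1)=[CH2:9]`.

The step drawn here, read from left to right, is a 1,3-shift of boron from carbon to oxygen in an alpha-boryl ketone.

What has to change? B6-O4 forms and B6-C9 breaks. C9-C8 rises to a double bond, and C8-O4 drops to a single bond. You can read all of that from the two structures. Now for what the drawing leaves open. How high is the barrier? From where do you count it? Does the number move when you change the level of theory? And does it move when you surround the molecule with a medium?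

Let us fix the terms first. Energies are given in electronic energy at ωB97M-V/def2-TZVP//B3LYP-D3(BJ)/def2-SVP in the gas phase, unless something else is named, and a barrier is counted from the reactant at its lowest located minimum.

So how high is it? For this saddle point the calculation finds a barrier in electronic energy above the reactant at its lowest located minimum at ωB97M-V/def2-TZVP//B3LYP-D3(BJ)/def2-SVP in the gas phase that comes to 8.9 kcal/mol.

From where do you count? The minimum at the reactant end of the path is a starting point of its own. With that zero you get a barrier in electronic energy above the minimum at the reactant end of the path at ωB97M-V/def2-TZVP//B3LYP-D3(BJ)/def2-SVP in the gas phase that comes to 7.3 kcal/mol.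

Now return to the first zero, keep the geometries, and change the level. Side by side, the barrier in electronic energy above the reactant at its lowest located minimum in the gas phase, always with the saddle point and the minima on both sides as optimised at B3LYP-D3(BJ)/def2-SVP, comes to 9.7 kcal/mol at B3LYP-D3(BJ)/def2-SVP, 11.4 kcal/mol at B3LYP-D3(BJ)/def2-TZVP, 7.3 kcal/mol at PBE0-D3(BJ)/def2-SVP, 10.3 kcal/mol at ωB97X-D/def2-SVP and 8.9 kcal/mol at ωB97M-V/def2-TZVP.

What does each change amount to, step by step? Take the basis set on the geometry's own functional. Going from B3LYP-D3(BJ)/def2-SVP to B3LYP-D3(BJ)/def2-TZVP//B3LYP-D3(BJ)/def2-SVP, in electronic energy in the gas phase, raises the barrier, counted from the reactant at its lowest located minimum, by 1.7 kcal/mol.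

Now change the functional instead. Going from B3LYP-D3(BJ)/def2-SVP to PBE0-D3(BJ)/def2-SVP//B3LYP-D3(BJ)/def2-SVP, in electronic energy in the gas phase, lowers the barrier, counted from the reactant at its lowest located minimum, by 2.4 kcal/mol.

And the third comparison? Going from B3LYP-D3(BJ)/def2-SVP to ωB97X-D/def2-SVP//B3LYP-D3(BJ)/def2-SVP, in electronic energy in the gas phase, moves the barrier, counted from the reactant at its lowest located minimum, by 0.6 kcal/mol, which counts as about the same.

One variation remains, and that is the medium. You have two media here, each treated with two continuum models. Going from the gas phase to a conductor-like polarizable continuum model of acetonitrile at B3LYP-D3(BJ)/def2-SVP, in electronic energy, raises the barrier, counted from the reactant at its lowest located minimum, by 1.3 kcal/mol, and going from the gas phase to the SMD (solvation model based on density) continuum model of acetonitrile at B3LYP-D3(BJ)/def2-SVP, in electronic energy, raises the barrier, counted from the reactant at its lowest located minimum, by 1.2 kcal/mol.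

What about the second medium? Going from the gas phase to a conductor-like polarizable continuum model of toluene at B3LYP-D3(BJ)/def2-SVP, in electronic energy, moves the barrier, counted from the reactant at its lowest located minimum, by 0.7 kcal/mol, which counts as about the same, and going from the gas phase to the SMD (solvation model based on density) continuum model of toluene at B3LYP-D3(BJ)/def2-SVP, in electronic energy, moves the barrier, counted from the reactant at its lowest located minimum, by 0.7 kcal/mol, which counts as about the same.

Where does the step lead? The step shows a -17.9 kcal/mol reaction energy in electronic energy between the minima at the two ends of the path at ωB97M-V/def2-TZVP//B3LYP-D3(BJ)/def2-SVP in the gas phase. The path has a -18.7 kcal/mol reaction energy in electronic energy between the minima at the two ends of the path at B3LYP-D3(BJ)/def2-SVP in the gas phase.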